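`Fc1cccc(C[S:6][O:4][CH2:9][C:8]#[CH:3])c1`

Ring to keep in view, five atoms: S6, O4, C9, C8 and C3, in `Fc1cccc(C[S:6][O:4][CH2:9][C:8]#[CH:3])c1>>Fc1cccc(C[S@:6]([CH:3]=[C:8]=[CH2:9])=[O:4])c1`. The reactant is an open chain. S6 is a sulfur with two single bonds, one to O4 and one to a methylene group that carries a benzene ring, with a fluorine meta to that methylene. O4 holds C9, a methylene carbon, and C9 is joined to C8, the inner carbon of a carbon-carbon triple bond. The other end of that triple bond is C3, a terminal carbon with one hydrogen. In the reaction, C3-S6 forms, joining the terminal carbon to sulfur, and in the same step C9-O4 breaks, cutting the oxygen from its methylene carbon. O4-S6 rises to a double bond, C8-C9 rises to a double bond, and C3-C8 drops from a triple to a double bond. New in the product: S6 bears C3 and a doubly bonded O4, and C3, C8 and C9 form a run of two adjacent double bonds, with C9 a terminal methylene.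

As drawn, this reaction is a [2,3]-sigmatropic rearrangement of a propargylic sulfenate to an allenyl sulfoxide; a card (the numbers of one class's reactions, counted together) of that class is counted over 38 such reactions that we have computed ourselves; these reactions all start from a prop-2-ynyl sulfenate whose sulfur stands on a CH2 group. Measured from the minimum at the reactant end of the path, every barrier here is an electronic energy at ωB97M-V/def2-TZVP//B3LYP-D3(BJ)/def2-SVP in the gas phase. Half of the card's barriers lie under 23.1 kcal/mol, half over it; the middle eight tenths reach from 22.3 kcal/mol to 24.0 kcal/mol. With each member left out in turn, the median of the others misses its barrier by 0.5 kcal/mol on the mean and comes within two kcal/mol for 100% of them. The estimate for this reaction is 23.1 kcal/mol: the median of the members beside it. The barrier that the calculation finds for this reaction is 23.6 kcal/mol. This barrier lies inside the span in which eight of ten of the card's barriers lie. The estimate missed by 0.5 kcal/mol, too low; that is about as large as the card's mean error of 0.5 kcal/mol. At the saddle point, in eight of ten of the card's reactions C3-S6 measures between 2.27 Å and 2.37 Å; the card's estimate is 2.31 Å, the calculated length 2.32 Å; in eight of ten of the card's reactions C9-O4 measures between 1.83 Å and 1.94 Å; the card's estimate is 1.87 Å, the calculated length 1.84 Å.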